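`[Ni:2]([Cl:1])([CH2:3][CH2:6]c1cc(c(Oc2ccc(cc2)OC(=O)N2CCCC2)nc1)Cl)<-[P:5](C(C)(C)C)(C(C)(C)C)C(C)(C)C`

Three groups sit on the nickel atom, Ni2, in the catalytic step I want to walk you through: `[Ni:2]([Cl:1])([CH2:3][CH2:6]c1cc(c(Oc2ccc(cc2)OC(=O)N2CCCC2)nc1)Cl)<-[P:5](C(C)(C)C)(C(C)(C)C)C(C)(C)C>>[NiH:2]<-1(<-[CH2:3]=[CH:6]1c1cc(c(nc1)Oc1ccc(OC(N2CCCC2)=O)cc1)Cl)([Cl:1])<-[P:5](C(C)(C)C)(C(C)(C)C)C(C)(C)C`. The ligands on Ni2 at the start include tri-tert-butylphosphine and chloride. Behind both geometries and energies stands a neural network potential, OrbMol v2. The third group is an alkyl chain, bonded to Ni2 through C3. C3 is bonded to C6, and C6 carries H6 and the long tail of the molecule. That tail begins with a pyridine ring bearing a chlorine, runs through an ether oxygen to a benzene ring, and ends in a carbamate whose nitrogen belongs to a pyrrolidine ring. The tail carries the same atoms in both drawings, and our attention can stay at the nickel end. What happens here is the loss of a beta hydrogen from a nickel alkyl to the metal. In the drawing Ni2-H6 forms, and C6-H6 breaks; C6 joins Ni2 as part of the bound alkene. C3 stays on Ni2 as the other alkene carbon, and Cl1 and P5 remain on the metal in both drawings.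

The drawing leaves a few things open. Is the hydrogen already in contact with the metal before the step begins? The drawing leaves it out, but at the start H6 and C6 are already held by Ni2, an agostic contact. Which groups stand across the metal from each other? At the start C3 stands across Ni2 from P5, at the end the former H6 from Cl1, and no rearranged form was computed. Which spin state belongs to this complex? The complex was taken as a singlet throughout.

Now the shape at the three points. How far has the hydrogen travelled towards the nickel at each of them? In the first minimum Ni2-H6 is 1.60 Å, at the transition state 1.43 Å, in the second minimum 1.42 Å. And how does it sit between its two partners at the start? C6-H6 is 1.23 Å in the first minimum, and in the first minimum the angle C6-H6-Ni2 measures 95°. No length is given for C6-H6 at the saddle point, where the method is less certain. What do the chain carbons do on the metal? In the first minimum Ni2-C6 comes to 2.10 Å. In the first minimum Ni2-C3 is 1.89 Å, at the saddle point 2.01 Å. What happens along the chain as the alkene forms? C3-C6 comes to 1.39 Å at the transition state, against 1.47 Å in the first minimum and 1.36 Å in the second minimum. And what of the two groups that stay on the nickel throughout? Ni2-P5 reads 2.25 Å in the transition structure, against 2.33 Å in the first minimum and 2.19 Å in the second minimum. Ni2-Cl1 is 2.18 Å in the first minimum, 2.23 Å at the saddle and 2.25 Å in the second minimum.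

That leaves the energies, the part you will want for your notes. OrbMol v2 was fitted to ωB97M-V/def2-TZVPD, and a small network taught at this level on like steps corrected its electronic energies. Zero-point energy is left out of the electronic energies, and a hydrogen moves in this step. The scale is gas-phase electronic energy, from the starting form. The forward step has an activation barrier of 2.4 kcal/mol. The barrier belongs to a single initial conformer. The end lies at 0.6 kcal/mol against the start, which counts as level. In one direction, forward or back, the barrier lies near the error of the method.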